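Let us put the step on the board: `Cc1ccc([S@+]([O-])(=NC(=O)Nc2ccc(Cl)cc2)NC[CH:6]=[CH2:8])cc1.c1cc(ccc1[C:4]#[N+:3][O-:1])F>>Cc1ccc([S@+]([O-])(=NC(=O)Nc2ccc(Cl)cc2)NC[C@H:6]2[CH2:8][C:4](c3ccc(F)cc3)=[N:3][O:1]2)cc1`. The forecaster thought that both new bonds would form across the alkene in a single step, with no intermediate. In kind, the step is a cycloaddition of a nitrile oxide to a terminal alkene. The forecaster was given the structures, the changing bonds, the method and what was asked, and no number.

On the left we have two molecules. C6 and C8 are the alkene carbons of the allyl group on the nitrogen attached to sulfur, with C8 at the terminal position. C4, N3 and O1 make up the nitrile oxide, and the fluorophenyl ring sits on C4. On the right C8 is bonded to C4 and C6 is bonded to O1, C8-C6 falls to a single bond, and C4-N3 falls from a triple to a double bond. The product carries a new five-membered ring.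

How high should the barrier be? The forecaster judged the alkene to be essentially unactivated. It reasoned that the linear dipole would have to bend at carbon and at nitrogen, and that this bending would be the main cost. The forecaster pictured a simple alkene with an aryl nitrile oxide as its reference. It reasoned that the sulfonimidoyl unit, the urea-like group and the two aryl rings could reach the incoming dipole through dispersion. It reasoned that the acidic nitrogen-hydrogen groups could interact with the dipole oxygen. The forecaster concluded that this attraction should bring the barrier down somewhat from the reference.

And the look of the transition state? The forecaster reasoned that a strongly exothermic ring closure would keep the transition state early. The forecaster expected both forming bonds to stay long for that reason. The forecaster expected the transition state to be asynchronous. The forecaster argued that C8-C4 should be the further formed bond because the terminal carbon would be unhindered, and this bond would gain more energy. The forecaster expected C6-O1 to be the longer of the two.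

With all that written up, we turn to the calculation. The source of geometries and energies is OrbMol v2, which is a neural network potential. The potential aims to copy ωB97M-V/def2-TZVPD. Geometries and energies both carry a correction from a small network trained on like steps at the potential's target DFT level. The zero is the separate molecules, with gas-phase electronic energy. For this pair of reactants we now have a barrier of 4.0 kcal/mol. The blind guess of 9.0 kcal/mol for the barrier came out 5.0 kcal/mol too high. For the whole step we write down a reaction energy of -60.1 kcal/mol between the isolated, relaxed molecules of the two sides. A single initial conformer underlies the barrier.

Bond orders (Wiberg) and charges stem from GFN2-xTB. The two forming bonds show C8-C4 with a bond order of 0.28 in the transition structure and C6-O1 with a bond order of 0.19. On the board beside them go C8-C6 with a bond order of 1.68, C4-N3 with a bond order of 2.06 and N3-O1 with a bond order of 1.34. Between the two molecules, the substrate has given up electron density at the saddle point, and the fluorophenyl nitrile oxide has taken up electron density at the saddle point.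

Now the distances. As a yardstick we take C8-C4 measuring 1.50 Å at the end of the path and C6-O1 measuring 1.44 Å at the product end of the path. For the forming carbon-carbon bond the computed structure has C8-C4 of length 2.13 Å in the transition state. The forecast of 2.23 Å for C8-C4 lay 0.10 Å too long. The forming carbon-oxygen bond comes out with C6-O1 of length 2.32 Å in the transition state. The guess of 2.47 Å for C6-O1 was 0.15 Å too long. A hydrogen bond that is not drawn joins a hydrogen on nitrogen to O1 at all three points.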